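Two new bonds have to be made in `C/[N:8]=[N+:3](\C)[N-:6]C(=O)C(F)(F)F.C[C:9]#[C:4]C(F)F>>C[N:8]1[N:3](C)[N:6](C(=O)C(F)(F)F)[C:4](C(F)F)=[C:9]1C`: N8-C9 and N6-C4. Nothing is drawn as breaking; the other changes are changes of bond order. N8-N3 drops to a single bond, and C9-C4, a triple bond on the left, stands as a double bond in the ring on the right. N3-N6 is drawn single on both sides.

The step drawn here, read from left to right, is a 1,3-dipolar cycloaddition of an azimine to an alkyne.

On the left, the three nitrogens N8, N3 and N6 form a chain. N8 carries a methyl group, N3 carries a methyl group and the formal positive charge, and N6 carries the formal negative charge and the trifluoroacetyl group. In the alkyne, C9 bears a methyl group and C4 a difluoromethyl group. The drawn product joins N8 to C9 and N6 to C4, so the three nitrogens and the two alkyne carbons close a ring of five atoms, with N3 in the middle of the nitrogen chain and C4-C9 as the double bond of the ring.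

Several things stay open in these structures. Where on the path does the transition state lie, and how high is it? How many stages does the path have? Do N8-C9 and N6-C4 change together or one after the other?

In what comes now, energies are given in electronic energy at B3LYP-D3(BJ)/def2-SVP in the gas phase, unless something else is named, and a barrier is counted from the complex of the two partners. For the bonds, by bond order is meant the Wiberg bond order in the IAO basis.

The place to begin is a point near the start of the stretch in question, with the two distances between the atoms that are to be joined. 3% into the stretch of the path in which the bonds change, the electronic energy at B3LYP-D3(BJ)/def2-SVP in the gas phase stands at 9.5 kcal/mol above the complex of the two partners; N8-C9 is 2.60 Å long (bond order 0.07), N6-C4 is 2.55 Å long (0.06).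

The saddle point comes next, and with it the question of its place and its height. The transition state comes at 40% of the stretch of the path in which the bonds change. For this saddle point the calculation gives a barrier of 16.4 kcal/mol in electronic energy above the complex of the two partners at B3LYP-D3(BJ)/def2-SVP in the gas phase. Beside it stands a barrier of 18.4 kcal/mol in electronic energy above the complex of the two partners at ωB97M-V/def2-TZVP//B3LYP-D3(BJ)/def2-SVP in the gas phase. And how far have the bond changes come at this saddle point? Judged by how far the bond changes have come, the transition state is early.

The number of stages is the next matter. The path runs in one stage. That leaves the comparison of the two new bonds with each other. Along the path N6-C4 and N8-C9 change together. Each of them can also be placed on the path by itself: N8-C9 is half changed at 56% of the stretch of the path in which the bonds change, and N6-C4 is half changed at 55% of that stretch.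

The descent from the saddle point remains to be looked at. What to read there are the same two distances, N8-C9 and N6-C4, and their bond orders. 75% into the stretch of the path in which the bonds change, the electronic energy at B3LYP-D3(BJ)/def2-SVP in the gas phase stands at 5.5 kcal/mol below the complex of the two partners; N8-C9 is 1.70 Å long (bond order 0.86), N6-C4 is 1.74 Å long (0.76). The point at 75% of that stretch is not the path's end: its energy stands 45.2 kcal/mol above the minimum at the product end of the path. The step as a whole has a -50.7 kcal/mol reaction energy in electronic energy between the minima at the two ends of the path at B3LYP-D3(BJ)/def2-SVP in the gas phase.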